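For the step `C[C@:9]1(F)[CH:5]=[CH:6][C:3]1=O>>C/[C:9](F)=[CH:5]/[CH:6]=[C:3]=O`, which bonds change, how high is the barrier, and where on the path does the transition state lie?

Begin at the reactant end, with `C[C@:9]1(F)[CH:5]=[CH:6][C:3]1=O`, where every bond stands as drawn. The reactant holds a four-membered ring. That ring runs through C9, C5, C6 and C3. C9 carries a methyl group and a fluorine atom, and it is bonded to C5 and to C3. C3 carries the carbonyl oxygen and is bonded to C6 by a single bond. C5 and C6 each carry one hydrogen and are joined by the double bond of the ring.

As drawn, from left to right, this step is an electrocyclic ring opening of a cyclobutenone to a vinylketene.

The other side of the arrow is `C/[C:9](F)=[CH:5]/[CH:6]=[C:3]=O`, and it holds no ring. Its chain runs from C9 through C5 and C6 to C3, and it ends in the oxygen on C3. C9 keeps its methyl group and its fluorine atom, and both hydrogens stay where they were.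

Setting the two drawings side by side gives the bonds that change. C3-C9 breaks, and it is the one bond that is lost. C5-C9 rises to a double bond. C3-C6 rises to a double bond. C6-C5 drops to a single bond. The oxygen stays on C3 by its double bond.

Open now are the height of the barrier and the place of the transition state, and the path answers both. The level is B3LYP-D3(BJ)/def2-SVP in the gas phase, the energies are given in electronic energy and a barrier is counted from the minimum at the reactant end of the path, unless something else is named. Bond orders are Wiberg bond orders in the IAO basis.

What length and bond order does C3-C9 have on the way up? 22% into the stretch of the path in which the bonds change, the electronic energy at B3LYP-D3(BJ)/def2-SVP in the gas phase stands at 17.5 kcal/mol above the minimum at the reactant end of the path; C3-C9 is 1.81 Å long (bond order 0.75).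

Where does the transition state lie? The transition state lies at 59% of the stretch of the path in which the bonds change. How far has the bond change come there? Judged by how far the bond change has come at the transition state, 58% (under 40% early, over 60% late), the transition state is central; the per cent of the stretch says where it lies on the way, which is another measure. At what place on the path is C3-C9 half changed? C3-C9 is half changed at 54% of the stretch of the path in which the bonds change.

How high is the barrier? The climb comes out as a 33.1 kcal/mol barrier at B3LYP-D3(BJ)/def2-SVP in the gas phase, in electronic energy, above the minimum at the reactant end of the path. Beside it stands a 37.2 kcal/mol barrier at ωB97M-V/def2-TZVP//B3LYP-D3(BJ)/def2-SVP in the gas phase, in electronic energy, above the minimum at the reactant end of the path. The path has a single stage.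

And on the other side of the transition state, what are the length and bond order of C3-C9? 95% into the stretch of the path in which the bonds change, the electronic energy at B3LYP-D3(BJ)/def2-SVP in the gas phase stands at 19.9 kcal/mol above the minimum at the reactant end of the path; C3-C9 is 2.39 Å long (bond order 0.12). The path goes on beyond the point at 95% of that stretch: the energy there is still 29.7 kcal/mol above the minimum at the product end of the path. The calculation gives a reaction energy of -9.8 kcal/mol at B3LYP-D3(BJ)/def2-SVP in the gas phase, in electronic energy, between the minima at the two ends of the path.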